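In `C[B:4](C)[C@@H:2]1[CH:9]=[CH:1][C:3](c2ccoc2)=[CH:7]1>>C[B:4](C)[C@H:9]1[CH:2]=[CH:7][C:3](c2ccoc2)=[CH:1]1`, the bond B4-C9 has to be made and the bond B4-C2 has to be broken. As drawn, from left to right, this step is a [1,5]-sigmatropic shift of a boryl group around a cyclopentadiene ring. The two sides of this step are mirror images of one molecule, which a drawing without stereo marks does not show: the step is degenerate.

What is the reactant? It is a cyclopentadiene whose five ring carbons run C2, C9, C1, C3, C7 and back to C2. C2 is the saturated ring carbon: it bears one hydrogen and the boron B4, and B4 carries two methyl groups besides. C9-C1 and C3-C7 are the two double bonds of the ring. C3 bears a furyl group, and C9, C1 and C7 each bear one hydrogen.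

Where do the two reacting carbons stand relative to each other? C2 and C9 are direct neighbours in the ring, and in the reactant the boron is bonded to C2 alone.

What is new in the product? C9 is now the saturated ring carbon, bearing B4 and one hydrogen, and C2 is a doubly bonded ring carbon with one hydrogen. C2-C7 and C1-C3 each rise to a double bond, while C9-C1 and C3-C7 each drop to a single bond.

Counted from the reactant at its lowest located minimum: electronic energies, gas phase, geometries from B3LYP-D3(BJ)/def2-SVP throughout. At M06-2X/def2-TZVP this step's barrier is 3.8 kcal/mol, at ωB97M-V/def2-TZVP 4.8 kcal/mol: a move by +1.0 kcal/mol. The median move among 92 steps of its class computed alike is +0.9 kcal/mol; eight of ten moves range from +0.1 kcal/mol to +1.4 kcal/mol: this step lies inside that span. Take the barrier at M06-2X/def2-TZVP of a next step computed alike and add the median of its class; the barrier at ωB97M-V/def2-TZVP should lie within 0.8 kcal/mol of that: eight of ten or more of the counted steps lay inside. With no median added, this step's two barriers, 3.8 kcal/mol and 4.8 kcal/mol, are 1.0 kcal/mol apart; with the median added the sum reads 4.7 kcal/mol and misses by 0.1 kcal/mol: within the allowance. None of the 92 steps counted is this step.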